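In `c1n[cH:4][n:6][n:5][cH:2]1.C1CC1[C:8]#[CH:7]>>c1n[cH:4][c:8](C2CC2)[cH:7][cH:2]1.[N:5]#[N:6]`, the ring on the left is six-membered and contains three nitrogen atoms, and its reacting atoms C2 and C4 each carry one hydrogen. C2 is bonded to N5, while C4 is bonded to N6 and to the third ring nitrogen, which stays in the ring. On the alkyne, C7 carries hydrogen and C8 carries the cyclopropyl group. C2-C7 and C4-C8 form, while C2-N5 and N6-C4 break. N5 and N6 leave as dinitrogen, and a new six-membered ring with one nitrogen atom remains, with the cyclopropyl group on C8 between C4 and C7. As drawn, from left to right, this step is a Diels-Alder reaction of a triazine or pyridazine with an alkyne in which dinitrogen leaves in the same kinetic step. From the saddle point the path followed at this level leads down to the aromatic ring and dinitrogen and passes the bicyclic adduct's geometry without stopping at a minimum.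

Three questions stand open for this saddle point. How high does it lie? From which starting point is that height counted, the two molecules apart or the complex that they form? And how far does the number move when the energy is evaluated by other methods on the same geometries?

Any height needs a convention: read every energy as electronic energy at ωB97M-V/def2-TZVP on geometries from B3LYP-D3(BJ)/def2-SVP in the gas phase unless the sentence names something else, and every barrier as measured from the separated molecules. The step from the two partners to the saddle point carries a barrier of 23.6 kcal/mol in electronic energy above the separated molecules at ωB97M-V/def2-TZVP//B3LYP-D3(BJ)/def2-SVP in the gas phase. The minimum at the reactant end of the path offers a second starting point. The same saddle point then carries a barrier of 27.7 kcal/mol in electronic energy above the complex of the two partners at ωB97M-V/def2-TZVP//B3LYP-D3(BJ)/def2-SVP in the gas phase. The distance between the two zeros can also be stated for the method that supplied the geometries. Counted from the complex of the two partners the barrier in electronic energy at B3LYP-D3(BJ)/def2-SVP in the gas phase is 6.2 kcal/mol higher than counted from the separated molecules. One caution: in a basis of this size each partner borrows the other's basis functions once the two are close, which lowers the complex and the transition state by a few kcal/mol against the separated molecules (basis-set superposition).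

The next question concerns the method of the energy evaluation. Side by side, the barrier in electronic energy above the separated molecules in the gas phase, always with the saddle point and the minima on both sides as optimised at B3LYP-D3(BJ)/def2-SVP, comes to 19.9 kcal/mol at B3LYP-D3(BJ)/def2-SVP, 20.5 kcal/mol at M06-2X/6-31G(d), 25.9 kcal/mol at ωB97X-D/def2-TZVP and 23.6 kcal/mol at ωB97M-V/def2-TZVP. Each of two methods can also be set against the one that supplied the geometries. Going from B3LYP-D3(BJ)/def2-SVP to M06-2X/6-31G(d)//B3LYP-D3(BJ)/def2-SVP, in electronic energy in the gas phase, moves the barrier, counted from the separated molecules, by 0.6 kcal/mol, which counts as about the same. Going from B3LYP-D3(BJ)/def2-SVP to ωB97X-D/def2-TZVP//B3LYP-D3(BJ)/def2-SVP, in electronic energy in the gas phase, raises the barrier, counted from the separated molecules, by 6.0 kcal/mol.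

What remains is where the step leads. The path has a -95.5 kcal/mol reaction energy in electronic energy between the minima at the two ends of the path at B3LYP-D3(BJ)/def2-SVP in the gas phase. The step has a -98.5 kcal/mol reaction energy in electronic energy between the minima at the two ends of the path at ωB97M-V/def2-TZVP//B3LYP-D3(BJ)/def2-SVP in the gas phase.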